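`N#Cc1ccc([N:3]=[N+:2]=[N-:1])cc1.C[C:4]#[C:6]CO`

Start with what sits on the atoms that will react. N3 is the azide nitrogen bonded to a benzene ring, and that ring carries a cyano group para to it. N2 is the central azide nitrogen, with a formal plus charge, and N1 is the terminal one, with a formal minus charge and no substituent. On the alkyne, C4 carries a methyl group and C6 carries the hydroxymethyl group.

Here is the step as drawn: `N#Cc1ccc([N:3]=[N+:2]=[N-:1])cc1.C[C:4]#[C:6]CO>>C[c:4]1[n:1][n:2][n:3](-c2ccc(C#N)cc2)[c:6]1CO`.

The step drawn here, read from left to right, is a 1,3-dipolar cycloaddition of an azide to an alkyne.

Which bonds must form? Two of them, N3-C6 and N1-C4. The aryl-bearing nitrogen thus ends up bonded to the carbon with the hydroxymethyl group, and the terminal nitrogen to the carbon with the methyl group. The product holds a five-membered ring of three nitrogens and two carbons.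

What might you expect from these structures alone? The forecaster reasoned that the cyano group should lower the frontier orbitals of the azide. It reasoned that this should help the alkyne donate into the azide. The forecaster assumed that the alkyne should have no strong polarization. It expected a barrier in the usual range for such partners with a slight lowering from the cyano group. The forecaster reasoned that a triple bond and an azide should give way to a triazole with two new sigma bonds. It expected that exchange to be exothermic.

So how high is the climb? Before any number, fix the ground you stand on: the setting, unless another is named: electronic energy, ωB97M-V/def2-TZVP//B3LYP-D3(BJ)/def2-SVP, the gas phase, with a barrier measured from the complex of the two partners. For this saddle point the calculation arrives at a barrier that comes to 24.8 kcal/mol in electronic energy above the complex of the two partners at ωB97M-V/def2-TZVP//B3LYP-D3(BJ)/def2-SVP in the gas phase. On the height of this climb, the blind forecast of 24.0 kcal/mol for the barrier in electronic energy above the complex of the two partners at ωB97M-V/def2-TZVP//B3LYP-D3(BJ)/def2-SVP in the gas phase proved 0.8 kcal/mol too low, which counts as a hit.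

What happens to that number as the kind of energy changes? Zero-point energy comes in next, with a barrier that comes to 24.5 kcal/mol in electronic energy with zero-point energy above the complex of the two partners at ωB97M-V/def2-TZVP//B3LYP-D3(BJ)/def2-SVP in the gas phase. Enthalpy stands behind it, with a barrier that comes to 23.7 kcal/mol in enthalpy above the complex of the two partners at ωB97M-V/def2-TZVP//B3LYP-D3(BJ)/def2-SVP in the gas phase.

The quantity that comes next is the one that enters the rate constant in transition state theory: the gap between the saddle point and the start of the path, with the thermal terms counted in. Its plain form gives you a barrier that comes to 26.6 kcal/mol in free energy (harmonic, 1 atm) above the complex of the two partners at ωB97M-V/def2-TZVP//B3LYP-D3(BJ)/def2-SVP in the gas phase. Treat the low modes differently and you reach a barrier that comes to 25.6 kcal/mol in free energy (low modes after Grimme, 1 atm) above the complex of the two partners at ωB97M-V/def2-TZVP//B3LYP-D3(BJ)/def2-SVP in the gas phase. Now change the standard state, and you meet a barrier that comes to 26.6 kcal/mol in free energy (harmonic, 1 M) above the complex of the two partners at ωB97M-V/def2-TZVP//B3LYP-D3(BJ)/def2-SVP in the gas phase. With both changes made, you arrive at a barrier that comes to 25.6 kcal/mol in free energy (low modes after Grimme, 1 M) above the complex of the two partners at ωB97M-V/def2-TZVP//B3LYP-D3(BJ)/def2-SVP in the gas phase.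

Where does the step lead? The path ends in a reaction energy that comes to -61.2 kcal/mol in electronic energy between the minima at the two ends of the path at B3LYP-D3(BJ)/def2-SVP in the gas phase. It also shows a reaction energy that comes to -64.8 kcal/mol in electronic energy between the minima at the two ends of the path at ωB97M-V/def2-TZVP//B3LYP-D3(BJ)/def2-SVP in the gas phase. The blind forecast of -60.0 kcal/mol for the reaction energy in electronic energy between the minima at the two ends of the path at ωB97M-V/def2-TZVP//B3LYP-D3(BJ)/def2-SVP in the gas phase proved 4.8 kcal/mol too high.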